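Bonds to make and break in `[CH:4]#[N+:5][NH-:6].C[C:7](C)=[N:9]CC#N>>C[C:7]1(C)[NH:6][N:5]=[CH:4][N:9]1CC#N`: C4-N9 and N6-C7 form, and no bond is drawn as breaking outright. The step drawn here, read from left to right, is a 1,3-dipolar cycloaddition of a nitrile imine to an imine. Left side, the nitrile imine: a chain of three atoms. C4 is a terminal carbon with one hydrogen, triple-bonded to N5. N5 bears the formal plus charge, and N6, which has one hydrogen, bears the formal minus charge. Left side, the imine: C7 is the imine carbon, with two methyl groups on it, and it is double-bonded to N9. N9 carries a methylene group, and that methylene carries a cyano group. Right side: one neutral molecule, with a ring of five atoms running C7, N6, N5, C4, N9 and back to C7. What is gone: one of the three bonds between C4 and N5, drawn double on this side, and the second bond between N9 and C7, as N9-C7 drops to a single bond. The formal charges on N5 and N6 are gone too. In the ring, C7 is bonded to two nitrogens, N6 and N9, and to two methyl carbons. N9 has three bonds to carbon: C4, C7 and the methylene. The geometries come from B3LYP-D3(BJ)/def2-SVP and stay the same at both levels; a reaction energy is the difference between the separate, relaxed molecules of the two sides; all energies are electronic energies in the gas phase. At B3LYP-D3(BJ)/def2-SVP this step's reaction energy is -58.6 kcal/mol; at ωB97M-V/def2-TZVP it is -61.6 kcal/mol: the reaction energy shifts by -3.0 kcal/mol. For this class (49 counted steps), shifts run from -4.9 kcal/mol to -1.7 kcal/mol in eight cases of ten, with a median of -3.0 kcal/mol; this step is among those counted and lies inside that span. Given a further step of the class, the estimate of the reaction energy at ωB97M-V/def2-TZVP is the value at B3LYP-D3(BJ)/def2-SVP less 3.0 kcal/mol; 1.9 kcal/mol is the margin (how far that span reaches from its median); that margin is on the change of level alone. On this step -58.6 kcal/mol less 3.0 kcal/mol gives -61.6 kcal/mol, which is the value computed at ωB97M-V/def2-TZVP to the tenth.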